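`O=[C:3]=[CH:8]Br.FC(F)(F)[CH:5]=[O:2]`

Look at the bonds first, class. Two new bonds have to be made: C8-C5 forms and C3-O2 forms. Two of the drawn double bonds have to give way: C8-C3 drops to a single bond, and C5-O2 drops to a single bond. Your starting molecules are `O=[C:3]=[CH:8]Br`, with bromine on C8, and `[O:2]=[CH:5]C(F)(F)F`, with the trifluoromethyl group on C5. The product, `O=[C:3]1[O:2][C@@H:5](C(F)(F)F)[C@H:8]1Br`, has a four-membered ring of C3, C8, C5 and O2, and C3 keeps its outer oxygen.

Where was the saddle point found? At B3LYP-D3(BJ)/def2-SVP, and the minima on both sides were optimised there too. Every other level you meet today is a single point on those geometries. That leaves two open questions for you. How high is the barrier for this step? And how far does that number differ from one level to another?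

Start at home. Unless something else is named, an energy here is an electronic energy at B3LYP-D3(BJ)/def2-SVP in the gas phase, and a barrier is counted from the separated molecules. For this step the calculation gives a 13.4 kcal/mol barrier in electronic energy above the separated molecules at B3LYP-D3(BJ)/def2-SVP in the gas phase. Between the two sides of the reaction, you find a -38.8 kcal/mol reaction energy in electronic energy between the separate, relaxed molecules of the two sides at B3LYP-D3(BJ)/def2-SVP in the gas phase.

Which level comes next? Keep the basis set and remove the dispersion term. On those geometries you then get an 18.9 kcal/mol barrier in electronic energy above the separated molecules at B3LYP/def2-SVP//B3LYP-D3(BJ)/def2-SVP in the gas phase. The two sides stand at a -33.6 kcal/mol reaction energy in electronic energy between the separate, relaxed molecules of the two sides at B3LYP/def2-SVP//B3LYP-D3(BJ)/def2-SVP in the gas phase. What is the shift for the barrier? At B3LYP-D3(BJ)/def2-SVP, in electronic energy, the D3(BJ) dispersion term lowers the barrier, counted from the separated molecules, by 5.5 kcal/mol.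

Now put the dispersion term back and change the basis set. Here you get an 11.4 kcal/mol barrier in electronic energy above the separated molecules at B3LYP-D3(BJ)/6-31G(d)//B3LYP-D3(BJ)/def2-SVP in the gas phase, along with a -40.4 kcal/mol reaction energy in electronic energy between the separate, relaxed molecules of the two sides at B3LYP-D3(BJ)/6-31G(d)//B3LYP-D3(BJ)/def2-SVP in the gas phase. In electronic energy in the gas phase, the change from B3LYP-D3(BJ)/def2-SVP to B3LYP-D3(BJ)/6-31G(d)//B3LYP-D3(BJ)/def2-SVP lowers the barrier, counted from the separated molecules, by 2.0 kcal/mol.

What happens with a different functional on the original basis set? On the same geometries, this level comes to a 17.4 kcal/mol barrier in electronic energy above the separated molecules at ωB97X-D/def2-SVP//B3LYP-D3(BJ)/def2-SVP in the gas phase. For the two sides, it brings a -43.0 kcal/mol reaction energy in electronic energy between the separate, relaxed molecules of the two sides at ωB97X-D/def2-SVP//B3LYP-D3(BJ)/def2-SVP in the gas phase. In electronic energy in the gas phase, the change from B3LYP-D3(BJ)/def2-SVP to ωB97X-D/def2-SVP//B3LYP-D3(BJ)/def2-SVP raises the barrier, counted from the separated molecules, by 4.1 kcal/mol.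

One level remains, and it changes functional and basis set at once. There you have a 16.7 kcal/mol barrier in electronic energy above the separated molecules at ωB97M-V/def2-TZVP//B3LYP-D3(BJ)/def2-SVP in the gas phase. The two sides stand at a -38.8 kcal/mol reaction energy in electronic energy between the separate, relaxed molecules of the two sides at ωB97M-V/def2-TZVP//B3LYP-D3(BJ)/def2-SVP in the gas phase. In electronic energy in the gas phase, the change from B3LYP-D3(BJ)/def2-SVP to ωB97M-V/def2-TZVP//B3LYP-D3(BJ)/def2-SVP raises the barrier, counted from the separated molecules, by 3.3 kcal/mol.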